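Start with the drawing, `C[OH:3].[H]/N=[CH:6]\[CH2:1]C>>C[CH3:1].[H]/N=[CH:6]\[O:3]C`. On the left, O3 carries a methyl group and H3. C6 carries one hydrogen, a double bond to a nitrogen with a hydrogen of its own, and C1, a methylene carbon with a methyl group on it. The steps of one class all share one pattern of changing bonds between the same elements; in this step a carbon-hydrogen bond forms, a carbon-oxygen bond forms, a carbon-carbon bond breaks and a hydrogen-oxygen bond breaks; the members are steps that start from two molecules, taken from a public data set and computed anew. Of a structure only the changing bonds, and which of them have an atom in common, decide on membership; 10 non-hydrogen atoms is the largest member's size.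

What are the two molecules? The one holding O3 is methanol, `C[OH:3]`, and the one holding C6 is an imine, `[H]/N=[CH:6]\[CH2:1]C`, with C6 as its imine carbon. Which atom takes up H3? O3-H3 breaks and C1-H3 forms, on the methylene carbon. And which atom takes up O3? C1-C6 breaks and C6-O3 forms, on the imine carbon. How do the reacting atoms stand at the saddle point? There C1, H3, O3 and C6 form a ring of four atoms. What is new on the right? You have ethane, `C[CH3:1]`, where C1 now carries the former H3 beside its methyl group, and `[H]/N=[CH:6]\[O:3]C`, where C6 now carries a methoxy group through O3 beside its hydrogen and its double bond to nitrogen.

B3LYP-D3(BJ)/def2-SVP, gas phase, for energies, geometries and harmonic frequencies alike; in this class two molecules meet at the saddle point, and both barriers count from the separated molecules. The zero-point energy is the vibrational energy left at absolute zero; the saddle point's share less the starting point's is added to the electronic barrier. With zero-point energy the barrier of this step reads 72.1 kcal/mol, in electronic energy 75.9 kcal/mol: they differ by the correction, -3.8 kcal/mol. 66 of this class's steps give a median correction of -3.2 kcal/mol; their middle four fifths span -4.1 kcal/mol to -1.3 kcal/mol; the step told here lies inside that range. A margin of 1.9 kcal/mol around the electronic barrier less 3.2 kcal/mol took in at least four in five of these steps: keep it for a further step. What the median correction gives here, 72.7 kcal/mol, misses the computed 72.1 kcal/mol by 0.6 kcal/mol: inside the margin. On the same geometries the more reliable ωB97M-V/def2-TZVP gives this step an electronic barrier of 84.4 kcal/mol.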